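`O=c1o[cH:6][c:5](C(F)(F)F)[cH:9][cH:7]1.CC(C)(C)[C:4]#[CH:2]>>CC(C)(C)[C:4]1=[CH:2][C@H:6]2OC(=O)[C@@H:7]1[CH:9]=[C:5]2C(F)(F)F`

`O=c1o[cH:6][c:5](C(F)(F)F)[cH:9][cH:7]1.COB(OC)[C:4]#[CH:2]>>COB(OC)[C:4]1=[CH:2][C@@H:6]2OC(=O)[C@H:7]1[CH:9]=[C:5]2C(F)(F)F`

The two reactions drawn here belong to one class: read from left to right, each is a Diels-Alder reaction of a 2-pyrone with an alkyne.

In the tert-butyl member and the dimethoxyboryl member alike, one partner is the same pyrone. It is a six-membered ring of five carbons and one oxygen, with a carbonyl group beside the ring oxygen. Among its labelled atoms, C6 stands next to the ring oxygen and C7 next to the carbonyl carbon; C5 and C9 lie between them, and C5, the neighbour of C6, carries a trifluoromethyl group. The other partner is a terminal alkyne, with a hydrogen on C2 and the varied group on C4. In both members two bonds form, C7-C4 and C6-C2, and no bond breaks as drawn. C4-C2 goes from a triple to a double bond, C7-C9 and C5-C6 drop to single bonds, and C9-C5 rises to a double bond. The one change between the members is the group on C4: a tert-butyl group, bonded through its quaternary carbon, in the tert-butyl member, and a dimethoxyboryl group, a boron atom with two methoxy groups and bonded through boron, in the dimethoxyboryl member. C4 is itself a reacting atom, so the group sits directly on an atom that forms a new bond. Each product is a bridged bicyclic lactone in which C6 and C7 are the bridgeheads, joined by three bridges: C2 and C4 with their double bond, C5 and C9 with theirs, and the ester unit of ring oxygen and carbonyl carbon.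

The level B3LYP-D3(BJ)/def2-SVP and the gas phase apply to every barrier here; a gap is called only where it is larger than 1.0 kcal/mol; both members' barriers are counted from the separated molecules; no structure is optimised anew for the other kind of energy: geometries and harmonic frequencies are those of B3LYP-D3(BJ)/def2-SVP; a free energy here means 298.15 K and an ideal gas at 1 atm for every molecule; the free energy, unlike the electronic energy, counts that two separate molecules give up free motion to reach one saddle point. For the tert-butyl member the barrier in electronic energy is 17.1 kcal/mol, for the dimethoxyboryl member it is 13.2 kcal/mol, a gap of 3.9 kcal/mol with the dimethoxyboryl member as the lower. In free energy one finds a barrier of 29.9 kcal/mol for the tert-butyl member and of 27.2 kcal/mol for the dimethoxyboryl member: the dimethoxyboryl member has the lower barrier, by 2.7 kcal/mol. From electronic energy to free energy the tert-butyl member's barrier moves by +12.8 kcal/mol and the dimethoxyboryl member's by +14.0 kcal/mol; the gap between the two, counted as the dimethoxyboryl member's barrier less the tert-butyl member's, changes from -3.9 kcal/mol to -2.7 kcal/mol, by 1.2 kcal/mol. Across 533 counted pairs of 315 reactions in this class, a single barrier moves by a median of 13.3 kcal/mol, the gap of a pair by a median of 0.6 kcal/mol, signs left aside; eight of ten gaps stay within 1.9 kcal/mol; counted over the 344 pairs whose gap is called in electronic energy: the same order in free energy in 265, the other order in 4, too close to call in 75; the count takes in this pair too. Turning to a further pair of the class, the gap in free energy is estimated as the gap in electronic energy, plus or minus 1.9 kcal/mol in eight cases of ten; the barriers themselves move at least twice as far: 13.3 kcal/mol in the median against 0.6 kcal/mol; what is counted is what the change of the kind of energy does to a pair's gap, not the error of the harmonic treatment. This pair's own move of the gap, 1.2 kcal/mol, lies within the 1.9 kcal/mol that covers eight cases of ten; the dimethoxyboryl member has the lower barrier in electronic energy and in free energy alike: the order holds.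

How often such an estimate holds was counted on some computed cases of the class; for further cases it may hold less often.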